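Two drawings go up on the board, `C[N:7]([C:6]#N)[C:2](=O)[N:9](C)C>>C[N:7]=[C:2]=O.C[N:9](C)[C:6]#N` and `N[C@@H:3](O)[O:11][CH:1]=O>>N[C:3](O)=[O:11].O=[CH2:1]`, and from here on we call them the first reaction and the second reaction. Which stands higher, the barrier for a cyano urea splitting into methyl isocyanate and dimethylcyanamide or the barrier for a formate ester splitting into carbamic acid and formaldehyde, and by how much, once in electronic energy and once in free energy?

Let us walk through the first reaction slowly, atom by atom. Its one reactant is `C[N:7]([C:6]#N)[C:2](=O)[N:9](C)C`, a urea with a cyano group on it. C2 carries the carbonyl oxygen and stands between two nitrogens. N7 bears a methyl group and the cyano group, whose carbon is C6. N9 bears two methyl groups, and we call that end the dimethylamino group. We count nine heavy atoms and nine hydrogens, every one of the hydrogens on a methyl carbon.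

To the right of the arrow stand two molecules. Methyl isocyanate is `C[N:7]=[C:2]=O`. N7 keeps its methyl group, C2 keeps its oxygen, and N7-C2 rises to a double bond. Dimethylcyanamide is `C[N:9](C)[C:6]#N`. N9 keeps both of its methyl groups and now holds C6, whose triple bond to nitrogen is untouched. Now the bookkeeping: N9-C6 forms, N7-C6 breaks and N9-C2 breaks. That makes one new bond, two bonds lost and one bond raised in order. In plain words, the cyano group travels from one nitrogen of the urea to the other, and the dimethylamino end leaves the carbonyl carbon with the cyano group on it. The reacting atoms N7, C2, N9 and C6 form a ring of four atoms at the transition state. On the right we find a carbon with two double bonds, C2, which the urea did not have.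

Now the second reaction, the same way. Its reactant is `N[C@@H:3](O)[O:11][CH:1]=O`, a formate ester. C3 carries four different things: an amino group, a hydroxy group, the hydrogen H3 and the ester oxygen O11, and the drawing marks it as a stereocentre. O11 joins C3 to C1, the formyl carbon, which has its own hydrogen and a double bond to oxygen. We count six heavy atoms and five hydrogens: two on the amino nitrogen, one on the hydroxy oxygen, H3 on C3 and one on C1.

To the right of this arrow, again, stand two molecules. Carbamic acid is `N[C:3](O)=[O:11]`. C3 keeps its amino group and its hydroxy group, and C3-O11 rises to a double bond. Formaldehyde is `O=[CH2:1]`. C1 keeps its own hydrogen and its oxygen and now holds the former H3 as well. The bookkeeping has the same form: C1-H3 forms, C3-H3 breaks and C1-O11 breaks. Once more we have one new bond, two bonds lost and one bond raised in order. In plain words, H3 travels from C3 to C1, and the formyl carbon leaves the ester oxygen with H3 on it. The reacting atoms C1, H3, C3 and O11 form a ring of four atoms at the transition state. The stereocentre is gone on the right: C3 now bears three groups.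

What stays put deserves a line too. In the cyano urea the three methyl groups stay on their nitrogens, and the nitrogen of the cyano group stays on C6. In the formate ester the amino group and the hydroxy group stay on C3, and the doubly bonded oxygen stays on C1.

Lay the two drawings next to each other and the likeness is plain. Each reactant is one open chain, and each arrow ends at two molecules. In each, one atom moves between two centres, one single bond of the chain is cut, and a new double bond appears in the fragment left behind. The carbonyl group of the first reaction survives inside the isocyanate, and the formyl group of the second reaction survives as formaldehyde. The travelling atom is where the two part ways. In the first reaction it is a carbon, with its nitrogen in tow. In the second reaction it is a hydrogen. The groups around the reacting atoms differ too: the first reaction has a urea with three methyl groups, and the second has amino and hydroxy groups on the carbon next to the ester oxygen. Reading both drawings for what happens at hydrogen, we note that one or more of the bonds that form or break in the second reaction end at a hydrogen atom, in the first reaction none does; both start from one molecule and end as more than one; the two are paired because their electronic barriers lie within 5.0 kcal/mol, their heavy atoms within three, they share no molecule and are not of one class.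

Both arrows stay in view on the board, each with one molecule on its left and two on its right. Each barrier is counted from the minimum at the reactant end of the path; all stand at ωB97M-V/def2-TZVP on geometries from B3LYP-D3(BJ)/def2-SVP in the gas phase. Zero-point and thermal terms come from a frequency calculation at B3LYP-D3(BJ)/def2-SVP, at 298.15 K. We take the cyano urea, then the formate ester. From electronic energy to free energy, the first reaction's barrier in kcal/mol reads 50.7 (electronic energy), 49.3 (zero-point energy added), 49.0 (enthalpy), 49.8 (free energy, harmonic, 1 atm), 49.9 (free energy, low modes after Grimme, 1 M). The barrier of the second reaction, kind by kind, in kcal/mol: 54.7 (electronic energy), 51.4 (with zero-point energy), 51.0 (enthalpy), 51.9 (free energy, harmonic, 1 atm), 51.8 (free energy, low modes after Grimme, 1 M). From 1 atm to 1 M neither free-energy barrier moves: in each reaction one species becomes one saddle point. What is left of the last step once the standard state is set aside, about +0.1 in the first reaction and about 0.0 kcal/mol in the second, is the low modes' treatment after Grimme.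

In electronic energy the second reaction's barrier is the higher by 4.0 kcal/mol, in free energy (low modes after Grimme, 1 M) by 1.9 kcal/mol: the gap has shrunk by 2.1 kcal/mol. Step by step, the first reaction's barrier less the second's changes by +1.9 with zero-point energy, by +0.1 on the way to enthalpy, by -0.1 on the way to free energy and by +0.2 kcal/mol in the last step: together +2.1 kcal/mol, from -4.0 kcal/mol in electronic energy to -1.9 kcal/mol in free energy (low modes after Grimme, 1 M); a plus raises the first reaction's barrier against the second's. The largest of the four parts is that of zero-point energy; among pairs of this kind (a hydrogen at the changing bonds in one reaction alone; both from one molecule to more than one) drawn as this one is, computed alike, in which one step leads at all, it is that step in 81 of every 100. Zero-point energy shifts the second reaction's barrier by -3.3 and the first reaction's by -1.4 kcal/mol; 1.9 kcal/mol lies between the two steps, and the lower one is the second reaction's.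

C3-H3 breaks in the second reaction, and it sits at the carbon that bears the amino group, the hydroxy group and O11. The first reaction has nine modes above 2,500 cm-1 in the reactant and nine at the saddle point; the second has five and four; in both the first count equals the number of bonds to hydrogen atoms; in the second reaction one bond to hydrogen breaks, C3-H3, and one such mode is missing at the saddle point; in the first reaction none breaks and none is missing.

On the board, the bonds to hydrogen in the cyano urea all sit on its methyl groups, and those of the formate ester sit on its amino group, its hydroxy group and two carbons. The modes above 2,500 cm-1 move the first reaction's barrier by +0.1 and the second's by -4.2 kcal/mol: the second reaction's part is the lower by 4.3 kcal/mol; all other modes together move the first's by -1.5 and the second's by +0.9 kcal/mol.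

In our pair it is the second reaction that carries a hydrogen, H3, from C3 over to C1. In this pair, as in 82 of 100 of its kind, the lower zero-point step is that of the reaction with a hydrogen among the atoms whose bonds form or break; here every pair of the kind is counted, whichever step leads, and only the two zero-point steps are compared. In the second reaction one stretch of a bond to hydrogen, a mode above 2,500 cm-1, is there in the reactant and not at the saddle point: that of the bond that breaks; its zero-point energy comes off the barrier; all other modes together take back 2.4 kcal/mol of the 4.3 kcal/mol that the modes above 2,500 cm-1 put between the two zero-point steps.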